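In `C/[C:1](=[N:9]\C(F)(F)F)[O:6][c:2]1ccccc1` the carbon C1 carries a methyl group, is double-bonded to N9 and singly bonded to O6. N9 bears a trifluoromethyl group, and O6 bears a phenyl ring, attached through the ring carbon C2. The step moves that ring from oxygen to nitrogen and gives `C[C:1](=[O:6])[N:9]([c:2]1ccccc1)C(F)(F)F`. The C2-N9 bond forms and the C2-O6 bond breaks; O6-C1 rises to a double bond and C1-N9 drops to a single bond. The methyl group stays on C1, and the trifluoromethyl group stays on N9.

How high is the saddle point of this rearrangement? And what does a quoted height mean once its kind of energy and its starting point are named?

The level is ωB97M-V/def2-TZVP//B3LYP-D3(BJ)/def2-SVP in the gas phase and the energies are given in electronic energy, unless something else is named; a barrier is counted from the reactant at its lowest located minimum. On that convention the step faces a 47.1 kcal/mol barrier in electronic energy above the reactant at its lowest located minimum at ωB97M-V/def2-TZVP//B3LYP-D3(BJ)/def2-SVP in the gas phase.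

The first term to bring in is the zero-point energy, and with it the calculation places the step at a 45.4 kcal/mol barrier in electronic energy with zero-point energy above the reactant at its lowest located minimum at ωB97M-V/def2-TZVP//B3LYP-D3(BJ)/def2-SVP in the gas phase. Going from electronic energy to electronic energy with zero-point energy at B3LYP-D3(BJ)/def2-SVP in the gas phase lowers the barrier, counted from the reactant at its lowest located minimum, by 1.7 kcal/mol. Enthalpy is the next kind of energy, and the computed value is a 45.3 kcal/mol barrier in enthalpy above the reactant at its lowest located minimum at ωB97M-V/def2-TZVP//B3LYP-D3(BJ)/def2-SVP in the gas phase. Going from electronic energy to enthalpy at B3LYP-D3(BJ)/def2-SVP in the gas phase lowers the barrier, counted from the reactant at its lowest located minimum, by 1.8 kcal/mol.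

Free energy comes next, first with the harmonic treatment, which yields a 47.7 kcal/mol barrier in free energy (harmonic, 1 atm) above the reactant at its lowest located minimum at ωB97M-V/def2-TZVP//B3LYP-D3(BJ)/def2-SVP in the gas phase. Going from electronic energy to free energy (harmonic, 1 atm) at B3LYP-D3(BJ)/def2-SVP in the gas phase moves the barrier, counted from the reactant at its lowest located minimum, by 0.5 kcal/mol, which counts as about the same. What does the treatment of the low modes do to this figure? With that treatment the step has a 46.4 kcal/mol barrier in free energy (low modes after Grimme, 1 atm) above the reactant at its lowest located minimum at ωB97M-V/def2-TZVP//B3LYP-D3(BJ)/def2-SVP in the gas phase. Going from electronic energy to free energy (low modes after Grimme, 1 atm) at B3LYP-D3(BJ)/def2-SVP in the gas phase moves the barrier, counted from the reactant at its lowest located minimum, by 0.7 kcal/mol, which counts as about the same.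

The standard state of a free energy for a dissolved species is the fixed concentration to which that species is referred, in place of a fixed gas pressure. On that reference the harmonic treatment yields a 47.7 kcal/mol barrier in free energy (harmonic, 1 M) above the reactant at its lowest located minimum at ωB97M-V/def2-TZVP//B3LYP-D3(BJ)/def2-SVP in the gas phase, and the low-mode treatment yields a 46.4 kcal/mol barrier in free energy (low modes after Grimme, 1 M) above the reactant at its lowest located minimum at ωB97M-V/def2-TZVP//B3LYP-D3(BJ)/def2-SVP in the gas phase.

From where is the barrier counted? The step starts from one molecule, and its path has a starting point of its own. That starting point carries a 47.1 kcal/mol barrier in electronic energy above the minimum at the reactant end of the path at ωB97M-V/def2-TZVP//B3LYP-D3(BJ)/def2-SVP in the gas phase.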